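As drawn in `CS/[CH:1]=[CH:6]/[CH:4]=[CH2:2].O=C1C[C:9](=[CH2:5])C(=O)O1>>CS[C@@H:1]1[CH:6]=[CH:4][CH2:2][C@:9]2(CC(=O)OC2=O)[CH2:5]1`, a methylthio group sits on C1, a terminal carbon of an open-chain diene whose four chain carbons run C1, C6, C4, C2; the other terminus, C2, is a methylene end that carries no substituent. The second molecule is a cyclic anhydride with a five-membered ring. One ring carbon of that anhydride, C9, carries an exocyclic methylene group, whose carbon is C5. C9 is bonded directly to one carbonyl carbon and to the ring methylene group, which leads to the other carbonyl carbon. The substituted end of the diene, C1, meets the methylene carbon C5 as C1-C5 forms, and the unsubstituted end of the diene, C2, meets the ring carbon C9 as C2-C9 forms. In the same step C6-C1, C2-C4 and C9-C5 each drop to a single bond, and C4-C6 rises to a double bond. The product holds a new six-membered carbon ring. C1 now bears the methylthio group, a hydrogen and two ring carbons, and C9 has four carbon neighbours and is shared by the new ring and the anhydride ring.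

This reaction's class has a card (the numbers of one class's reactions, counted together), which rests on 50 reactions of our own computing; each is, as drawn, a Diels-Alder reaction; these reactions all pair itaconic anhydride or a monosubstituted alkene with a 1-substituted or 2-substituted open-chain diene, or a 1,1-disubstituted alkene with a 2-substituted one; the card takes, of each reaction, the path that puts the dienophile's carbonyl group on its double bond exo (away from the diene's inner carbons) and places the carbon that bears it 1,3 to the diene's substituted carbon on the new ring. The setting: electronic energy, ωB97M-V/def2-TZVP//B3LYP-D3(BJ)/def2-SVP, the gas phase; a barrier is measured from the separated molecules. The card's barriers have a median of 16.7 kcal/mol; eight of ten lie between 15.3 kcal/mol and 22.0 kcal/mol. On its own members, one left out at a time, the card's estimate errs by 2.0 kcal/mol on the mean and stays within two kcal/mol for 72% of them. Made without this reaction, the estimate is 16.7 kcal/mol. This reaction's barrier from the calculation itself is 16.5 kcal/mol. This reaction's barrier falls inside the span of eight of ten of the card's barriers. The estimate is 0.2 kcal/mol too high; this miss is smaller than the card's mean error, 2.0 kcal/mol. Of the two forming bonds the card counts, in each reaction, the shorter and the longer; at the saddle point, in eight of ten of the card's reactions the shorter forming bond (C1-C5 here) measures between 2.05 Å and 2.13 Å; the card's estimate is 2.10 Å, the calculated length 2.13 Å; in eight of ten of the card's reactions the longer forming bond (C2-C9 here) measures between 2.39 Å and 2.50 Å; the card's estimate is 2.46 Å, the calculated length 2.34 Å.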